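We begin at the board with what the drawing gives us: `[C@H]1(O[C@](C)(CO)[C@H]([C@H]1O)O)n1c2c(c(c1)[C:4]#[CH:3])c(ncn2)N.[N:1](c1ccc(OC)cc1)=[N+:5]=[N-:6]>>[C@@H]1([C@@H](O[C@]([C@H]1O)(C)CO)n1cc(c2c(N)ncnc12)-[c:4]1[cH:3][n:1](-c2ccc(OC)cc2)[n:5][n:6]1)O`. The substrate brings a terminal alkyne. C3 carries its hydrogen, and C4 is bonded to a carbon of the fused ring system, which holds an amino group and, on a ring nitrogen, the sugar. In the anisyl azide, N1 is bonded to the aryl ring, whose para position holds the methoxy group; N5 is the central nitrogen and N6 the terminal one. Two bonds form, C3-N1 and C4-N6.

In kind, the step is a cycloaddition of an azide to a terminal alkyne that gives the 1,4-triazole.

What would one expect from these structures? The forecaster had the structures, the changing bonds, the method and what was asked, but no number. The forecaster reasoned that neither partner was strongly activated. It expected the barrier to come mainly from the cost of bending the azide and the alkyne. It also expected the flat heteroaryl and anisyl surfaces to gain some dispersion attraction at the transition state, which should trim the barrier.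

And the two forming bonds? The forecaster argued that N6 carried the more accessible lone pair. It mistakenly took N1 to be less nucleophilic, though this substituted nitrogen is the nucleophilic end of an azide, and reasoned that its bond should be the longer one. It thought that C3 would be easy to approach and that the substituted C4 would hold its bond back slightly. The forecaster concluded that these effects would partly cancel, with C4-N6 the shorter bond at the saddle point.

Now we turn to the computed saddle point, where C3-N1 at the saddle point, 2.09 Å, is shorter than C4-N6, 2.18 Å. The blind guess of 2.23 Å for C3-N1 at the saddle is 0.14 Å longer than the calculated value. As to the other forming bond, the guess of 2.10 Å for C4-N6 is 0.08 Å shorter than the calculated value. For scale, the calculation yields C3-N1 measuring 1.35 Å at the product end and a C4-N6 distance of 1.36 Å at the path's end.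

How far have the bonds changed at the transition state? GFN2-xTB supplied the Wiberg bond orders and the charges. The two new bonds carry a C3-N1 bond order of 0.27 at the transition state and a C4-N6 bond order of 0.26. The alkyne carbons and the azide nitrogens have a C3-C4 bond order of 2.49, an N1-N5 bond order of 1.44 and an N5-N6 bond order of 2.09.

How high is this step?

The neural network potential OrbMol v2 gave the energies and structures. The potential imitates ωB97M-V with def2-TZVPD. A small network trained on similar steps at the potential's target DFT level corrected both geometries and energies. The zero is the separated molecules, in gas-phase electronic energy. We arrive at a barrier of 19.7 kcal/mol. The blind guess of 18.0 kcal/mol for the barrier lies 1.7 kcal/mol under the calculated value. On the product side, the calculation gives an energy change of -69.8 kcal/mol, between the isolated, relaxed molecules of both sides. A single starting conformer stands behind the barrier.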